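`C[Si-:6](C)[S@H+:1]CCc1ccc(F)cc1`

The case turns on two bonds, Si6-H1 and S1-H1, in the reaction `C[Si-:6](C)[S@H+:1]CCc1ccc(F)cc1>>C[SiH:6](C)[S:1]CCc1ccc(F)cc1`. As drawn, from left to right, this step is a shift of a hydrogen from sulfur to silicon in the Lewis adduct of a silylene with a single thiol molecule, the second half of the insertion into the S-H bond, computed in the gas phase.

On the left stands a single molecule with formal charges on two neighbouring atoms: minus on Si6 and plus on S1. Si6 is the silylene silicon, bearing two methyl groups and three bonds as drawn. S1 also has three bonds, and one of them is S1-H1. The third group at S1 is a two-carbon chain that ends in a benzene ring, with fluorine para to the chain. On the right stands a single neutral molecule, a thioether whose sulfur carries a dimethylsilyl group on one side and the fluorophenylethyl chain on the other. The new bond is Si6-H1, and Si6 has four bonds as drawn on this side, with no formal charge. S1-H1 breaks, and S1 has no formal charge on this side. H1 is the one hydrogen on S1 in the reactant and the one hydrogen on Si6 in the product. The labelled reactant marks S1 as a stereocentre, with three different groups on that atom; the product carries no such mark at S1.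

Both reaction energies are differences between the reactant and the product, each at its lowest located minimum, product side less reactant side; a single level serves throughout, B3LYP-D3(BJ)/def2-SVP in the gas phase, for geometries and harmonic frequencies too; the class is one in which one molecule becomes another; free energies are for ideal gases at 298.15 K, each species at 1 atm; the entropy term of a correction is minus that temperature times the change of entropy, so a loss of entropy gives it a plus sign. For this step the calculation gives a reaction energy of -53.8 kcal/mol in electronic energy and of -52.2 kcal/mol in free energy: its correction is +1.6 kcal/mol. +1.1 kcal/mol is the entropy term by itself: with the count of molecules unchanged, translation carries over and rotation nearly so; zero-point energy and thermal enthalpy make up the other +0.5 kcal/mol of the correction. Leaving the class aside and counting all 17,607 computed steps in which one molecule becomes another, none larger than 26 non-hydrogen atoms, the corrections have their median at +0.1 kcal/mol; -1.6 kcal/mol to +3.1 kcal/mol holds four in five; for any such step of a class not counted here the rule by the count of molecules lets the electronic reaction energy stand as the estimate; margin 3.0 kcal/mol. Narrowed to this class (141 counted steps) the median correction is +1.3 kcal/mol and four in five fall between +0.5 kcal/mol and +2.2 kcal/mol; this step lies inside that range. The class's rule gives a further step's reaction energy in free energy as its electronic reaction energy plus 1.3 kcal/mol, and its margin is 0.9 kcal/mol (how far that range reaches from its median: at least four in five of the counted steps stay within that margin); such a margin covers the correction alone and says nothing of how accurate either reaction energy is; this class's margin exceeds half of its median correction (0.9 kcal/mol against 1.3 kcal/mol): four in five counted steps are corrected the same way, by anything from +0.5 kcal/mol to +2.2 kcal/mol, so the class's rule gives the sign rather than the amount. Worked on this step, the rule by the count of molecules keeps -53.8 kcal/mol; the calculation has -52.2 kcal/mol; the two lie 1.6 kcal/mol apart, inside the count's margin of 3.0 kcal/mol. By the class's rule the estimate is -53.8 kcal/mol plus 1.3 kcal/mol, or -52.5 kcal/mol: a gap of 0.3 kcal/mol to the computed -52.2 kcal/mol, inside that rule's margin of 0.9 kcal/mol; of the two the class's rule lands nearer.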